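`C[CH:8]=[N+:3]=[N-:4].C[C:1]#[C:2]C(F)F`

What happens to this cycloaddition when the group on C2 of the alkyne is changed from difluoromethyl to 3-pyridyl?

Let us begin with the drawing, because everything else is built on it: `C[CH:8]=[N+:3]=[N-:4].C[C:1]#[C:2]C(F)F>>C[C@H:8]1[N:3]=[N:4][C:2](C(F)F)=[C:1]1C`. In the diazo compound `C[CH:8]=[N+:3]=[N-:4]`, C8 carries a methyl group and N4 is the terminal nitrogen. In the alkyne `C[C:1]#[C:2]C(F)F`, C1 carries a methyl group and C2 carries the difluoromethyl group. The alkyne of the other member is `C[C:1]#[C:2]c1cccnc1`, with the 3-pyridyl group on C2. In both members C8-C1 forms and N4-C2 forms, and the product has a ring of five atoms: C8, N3, N4, C2 and C1. The varied group sits directly on C2, an atom of the new N4-C2 bond.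

Here is what one might expect from the structures alone, following a blind forecast. The forecaster expected the rate to depend on how low the alkyne's empty orbital would lie and how well the group on C2 would stabilize negative character at that carbon. The forecaster reasoned that the difluoromethyl group would pull density from C2 by induction and offer no conjugation. It reasoned that the electron-poor 3-pyridyl ring would extend the pi system and spread the charge at C2 over the ring. The forecaster concluded that this conjugation would outweigh the induction and that the 3-pyridyl member would have the lower barrier. It expected the gap to stay limited, since both groups would stabilize the same end of the forming ring.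

Here the level is ωB97M-V/def2-TZVP//B3LYP-D3(BJ)/def2-SVP in the gas phase, energies are told in electronic energy and a barrier is measured from the complex of the two partners, save where something else is named. The blind forecast that the 3-pyridyl member would have the lower barrier does not hold: the barrier in electronic energy above the complex of the two partners at ωB97M-V/def2-TZVP//B3LYP-D3(BJ)/def2-SVP in the gas phase for the difluoromethyl member, 17.0 kcal/mol, is lower than that for the 3-pyridyl member, 20.7 kcal/mol. On the size of the effect, the blind forecast of 1.5 kcal/mol for the gap by which the 3-pyridyl member would lie below the other, both barriers taken in electronic energy above the complex of the two partners at ωB97M-V/def2-TZVP//B3LYP-D3(BJ)/def2-SVP in the gas phase, came out 5.2 kcal/mol too large. Going from one member to the other, the barrier in electronic energy above the complex of the two partners at ωB97M-V/def2-TZVP//B3LYP-D3(BJ)/def2-SVP in the gas phase of the 3-pyridyl member lies 3.7 kcal/mol above that of the difluoromethyl member.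

Now let us look at each transition state in turn. The charges are IAO charges and the bond orders are of Wiberg's kind, in the IAO basis, at B3LYP-D3(BJ)/def2-SVP. The varied group stands on C2. The bond to ask about is therefore N4-C2, and then C8-C1. Across these two new bonds, the two members are about the same in the share of its change in bond order that C8-C1 has made, the share of its change in bond order that N4-C2 has made, the charge on C8 and the charge on N4, all at the transition state. As for the position along the path, the transition state is early in both members.

Next come the two alkyne carbons. At C2, the atom carrying the varied group, the charge on C2 at the transition state of the 3-pyridyl member, -0.10 e, is more positive than that at the transition state of the difluoromethyl member, -0.14 e. At C1, which carries a methyl group in both members, the charge on C1 at the transition state of the difluoromethyl member, -0.03 e, is more positive than that at the transition state of the 3-pyridyl member, -0.06 e.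

Then take the step as a whole: the reaction energy in electronic energy between the minima at the two ends of the path at ωB97M-V/def2-TZVP//B3LYP-D3(BJ)/def2-SVP in the gas phase for the 3-pyridyl member, -53.5 kcal/mol, is higher than that for the difluoromethyl member, -56.8 kcal/mol.

One last pair of barriers is worth setting down, and you can compare them with the pair above for yourself. The difluoromethyl member has a barrier for the difluoromethyl member of 15.5 kcal/mol in electronic energy above the complex of the two partners at B3LYP-D3(BJ)/def2-SVP in the gas phase. The 3-pyridyl member has a barrier for the 3-pyridyl member of 18.7 kcal/mol in electronic energy above the complex of the two partners at B3LYP-D3(BJ)/def2-SVP in the gas phase.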